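Before any energy is named, what do the drawings themselves settle? The azide `C=C[N:1]=[N+:5]=[N-:4]` carries a vinyl group on N1, while its far end, N4, carries no group at all; N5 stands between them, joined by double bonds to N1 and to N4, with a formal plus charge on N5 and a formal minus charge on N4. The alkyne `C1COC(C[C:6]#[CH:7])O1` has a hydrogen on C7. On C6 it has a methylene that leads to a five-membered ring holding two oxygens, an acetal. C6-C7 is a triple bond as drawn.

Neither molecule reads the same from both ends, so there are two ways of joining them. One way, drawn as `C=C[N:1]=[N+:5]=[N-:4].C1COC(C[C:6]#[CH:7])O1>>C=C[n:1]1[n:5][n:4][cH:7][c:6]1CC1OCCO1`, is the substituted carbon at substituted nitrogen path: N1-C6 forms and N4-C7 forms. The other way, drawn as `C=C[N:1]=[N+:5]=[N-:4].C1COC(C[C:6]#[CH:7])O1>>C=C[n:1]1[n:5][n:4][c:6](CC2OCCO2)[cH:7]1`, is the substituted carbon at terminal nitrogen path: N1-C7 forms and N4-C6 forms, and the product is `C=Cn1cc(CC2OCCO2)nn1`. Both products have a five-membered ring of three nitrogens and two carbons. What has to be known, then, is how high each barrier stands and how far each new bond has come at its transition state.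

A forecaster reasoned that an alkyne with an alkyl group would be somewhat electron-rich and would feed its filled orbital into the empty one of the azide. It thought that the larger coefficient of that filled orbital would sit on C7, and it mistook N1 for the better acceptor site, which in an azide is the terminal nitrogen, N4. On that mistaken premise, the match would pair C7 with N1. The forecaster argued that the acetal-bearing methylene on C6 would press against the vinyl group at N1, and that a place beside the bare N4 would relieve that contact. The forecaster expected that the substituted carbon at terminal nitrogen path would have the lower barrier. It judged that both effects would be weak and that the two barriers would lie close.

Energies are given in electronic energy at ωB97M-V/def2-TZVP//B3LYP-D3(BJ)/def2-SVP in the gas phase and a barrier is counted from the separated molecules, unless something else is named. On the direction, the blind forecast that the substituted carbon at terminal nitrogen path would have the lower barrier does not hold: the barrier in electronic energy above the separated molecules at ωB97M-V/def2-TZVP//B3LYP-D3(BJ)/def2-SVP in the gas phase on the substituted carbon at terminal nitrogen path, 21.0 kcal/mol, is higher than that on the substituted carbon at substituted nitrogen path, 19.1 kcal/mol. The blind forecast of 1.5 kcal/mol for the gap by which the substituted carbon at terminal nitrogen path would lie below the other, both barriers taken in electronic energy above the separated molecules at ωB97M-V/def2-TZVP//B3LYP-D3(BJ)/def2-SVP in the gas phase, came out 3.4 kcal/mol too large.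

Those are heights alone. What does each transition state look like, and how far have the new bonds come? The bond orders are of Wiberg's kind, in the IAO basis, at B3LYP-D3(BJ)/def2-SVP. At the transition state of the substituted carbon at substituted nitrogen path the reacting atoms form a ring of five atoms. N1-C6 has covered 19% of the way to its product bond order at the transition state of the substituted carbon at substituted nitrogen path, and N4-C7 has covered 24% of the way to its product bond order. What of the rival saddle point? N1-C7 has covered 21% of the way to its product bond order at the transition state of the substituted carbon at terminal nitrogen path, and N4-C6 has covered 23% of the way to its product bond order. N4-C6 and N1-C7 are about equally far along at the transition state of the substituted carbon at terminal nitrogen path.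

Where, then, do the two paths stand against each other? The substituted carbon at substituted nitrogen path is favoured over the substituted carbon at terminal nitrogen path, of the paths computed: the barrier in electronic energy above the separated molecules at ωB97M-V/def2-TZVP//B3LYP-D3(BJ)/def2-SVP in the gas phase of the substituted carbon at terminal nitrogen path lies 1.9 kcal/mol above that of the substituted carbon at substituted nitrogen path.

Can the transition states themselves tell the two paths apart? Take the overall progress of the new bonds: the mean share of their change in bond order that the two forming bonds have made at the transition state of the substituted carbon at substituted nitrogen path, 22%, and that at the transition state of the substituted carbon at terminal nitrogen path, 22%, are about the same. A second measure asks how evenly the two new bonds come on. The synchronicity at the transition state of the substituted carbon at terminal nitrogen path, 0.97, is larger than that at the transition state of the substituted carbon at substituted nitrogen path, 0.89. As for where each saddle point stands on its path, the transition state is early in both paths.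

What about the far ends of the two paths? The calculation has a reaction energy of -74.3 kcal/mol in electronic energy between the separate, relaxed molecules of the two sides at ωB97M-V/def2-TZVP//B3LYP-D3(BJ)/def2-SVP in the gas phase on the substituted carbon at substituted nitrogen path. For the rival product it comes to a reaction energy of -73.3 kcal/mol in electronic energy between the separate, relaxed molecules of the two sides at ωB97M-V/def2-TZVP//B3LYP-D3(BJ)/def2-SVP in the gas phase on the substituted carbon at terminal nitrogen path.

The last question is how far all this hangs on the method. The barrier in electronic energy above the separated molecules at B3LYP-D3(BJ)/def2-SVP in the gas phase on the substituted carbon at substituted nitrogen path, 11.5 kcal/mol, is lower than that on the substituted carbon at terminal nitrogen path, 14.9 kcal/mol.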